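The bonds to be made and broken stand in `N[C:3]([C:5](=[O:8])[NH2:6])=[C:7](N)N>>N[C:3](=[C:5]=[O:8])[C:7](N)(N)[NH2:6]`: C7-N6 is made and C5-N6 is broken. Its class: steps of two public data sets, computed anew, in which bonds between the same elements form, break and change their order in the same pattern.

What is the reactant? It is a primary amide built on a carbon-carbon double bond. C3 and C7 are the two ends of that double bond, and neither carries a hydrogen. C3 bears one amino group and the carbonyl carbon C5. C7 bears two amino groups. C5 holds O8 by a double bond and N6 by a single bond, and N6 carries two hydrogens. No atom bears a formal charge.

Which atom changes its partner? N6 does. It stands on C5 in the reactant and on C7 in the product, and it keeps its two hydrogens. C5 and C7 are both bonded to C3, so the nitrogen shifts between the two neighbours of C3. The two amino groups on C7 and the amino group on C3 stay where they are drawn.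

What happens to the carbon skeleton? C3-C7 drops to a single bond. C5-C3 rises to a double bond. O8 stays on C5, drawn with a double bond on both sides of the arrow.

What is new in the product? It is an aminoketene: C5 now bears C3 and O8 alone, each by a double bond, and C7 is a saturated carbon with three amino groups and C3 as its four neighbours.

What do the reacting atoms form at the saddle point? C3, C5, N6 and C7 form a ring of four atoms there, and O8 stands outside that ring.

Both barriers are electronic energies in the gas phase, counted from the minimum at the reactant end of the path, on geometries from B3LYP-D3(BJ)/def2-SVP. Between M06-2X/def2-TZVP and ωB97M-V/def2-TZVP this step's barrier moves by -1.6 kcal/mol: from 51.8 kcal/mol to 50.2 kcal/mol. The 181 steps of its class computed alike show -1.5 kcal/mol in the median for that change, eight of ten between -2.2 kcal/mol and -0.9 kcal/mol: this step lies inside that span. The barrier at M06-2X/def2-TZVP with the class's median added came within 0.7 kcal/mol of the barrier at ωB97M-V/def2-TZVP in eight of ten or more of these steps: allow for as much on a next step of the class. This step's own sum, 50.3 kcal/mol, misses its barrier at ωB97M-V/def2-TZVP by 0.1 kcal/mol: within the allowance; without the median added the miss is 1.6 kcal/mol; this step is itself among the 181 steps counted.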